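Take a look at the two drawings, `CN(C)c1ccc([C@@H:7]2[CH:2]=[CH:8][CH2:6]2)cc1` and `[CH:8]1=[CH:2][C@H:7](Cc2ccccc2)[CH2:6]1`. Each is a four-membered ring with one substituent. Where does that substituent sit? On C7, and that atom loses a bond: C7-C6 breaks as the ring opens. You can read off the rest of the change as well: C7-C2 rises to a double bond, C8-C6 rises to a double bond, and C2-C8 drops to a single bond. In the 4-(dimethylamino)phenyl member, the aryl ring is bonded directly to C7. In the benzyl member, a methylene carbon stands between C7 and the phenyl ring. Those two groups are the one change in this pair.

What would you forecast from that alone? The forecaster reasoned that the aryl ring on C7 would conjugate with the developing pi system at the transition state, and that the dimethylamino group would strengthen that help. The forecaster thought that the methylene of the benzyl group would insulate the phenyl ring from the reacting centre. It judged that the benzyl group would behave like a simple alkyl group. The forecaster expected the 4-(dimethylamino)phenyl member to have the lower barrier and guessed a size for the gap.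

Energies are given in electronic energy at ωB97M-V/def2-TZVP//B3LYP-D3(BJ)/def2-SVP in the gas phase, unless something else is named, and a barrier is counted from the reactant at its lowest located minimum. The blind forecast that the 4-(dimethylamino)phenyl member would have the lower barrier holds: the barrier in electronic energy above the reactant at its lowest located minimum at ωB97M-V/def2-TZVP//B3LYP-D3(BJ)/def2-SVP in the gas phase for the benzyl member, 35.7 kcal/mol, is higher than that for the 4-(dimethylamino)phenyl member, 29.8 kcal/mol. As for the size of the gap, the blind forecast of 4.0 kcal/mol for the gap by which the 4-(dimethylamino)phenyl member would lie below the other, both barriers taken in electronic energy above the reactant at its lowest located minimum at ωB97M-V/def2-TZVP//B3LYP-D3(BJ)/def2-SVP in the gas phase, came out 1.9 kcal/mol too small, which counts as a hit. The barrier in electronic energy above the reactant at its lowest located minimum at ωB97M-V/def2-TZVP//B3LYP-D3(BJ)/def2-SVP in the gas phase of the 4-(dimethylamino)phenyl member lies 5.9 kcal/mol below that of the benzyl member.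

Before you look at the two transition states, fix the terms: by bond order is meant the Wiberg bond order in the IAO basis, by charge the IAO charge, at B3LYP-D3(BJ)/def2-SVP. Where on the path does each saddle point stand? The transition state is central in both members. Now ask about the bond that breaks and its two end atoms, C7 and C6: what has the change of group done there? The two members are about the same in the C7-C6 distance, the charge on C7 and the charge on C6, all at the transition state.

And where does the step end? The reaction energy in electronic energy between the separate, relaxed molecules of the two sides at ωB97M-V/def2-TZVP//B3LYP-D3(BJ)/def2-SVP in the gas phase for the 4-(dimethylamino)phenyl member, -12.8 kcal/mol, is lower than that for the benzyl member, -9.8 kcal/mol. A second pair of barriers closes the case: the barrier in electronic energy above the reactant at its lowest located minimum at B3LYP-D3(BJ)/def2-SVP in the gas phase for the 4-(dimethylamino)phenyl member, 25.7 kcal/mol, is lower than that for the benzyl member, 33.4 kcal/mol.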